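So, on the board we have `Fc1ccccc1[C:8]#[N+:6][S-:1].FC(F)(F)[C:9]#[CH:5]>>Fc1ccccc1-[c:8]1[n:6][s:1][cH:5][c:9]1C(F)(F)F`. The forecaster thought at once that both molecules were activated, and it reasoned from that toward a figure for the barrier.

As drawn, from left to right, this step is a 1,3-dipolar cycloaddition of a nitrile sulfide to an alkyne. Partner A is `Fc1ccccc1[C:8]#[N+:6][S-:1]`, which bears S1, N6 and C8, and partner B is `[CH:5]#[C:9]C(F)(F)F`, which bears C5 and C9. Reading the drawing, we see two bonds form, C8-C9 and S1-C5. N6 stands between C8 and S1 in partner A, and the two ends of that chain are the atoms that take on new neighbours. C5 bears the hydrogen of the alkyne, and C9 bears the trifluoromethyl group. The drawn product is a five-membered ring, and the fluorophenyl group and the trifluoromethyl group sit on neighbouring carbons of it.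

What would the forecaster make of the two distances at the transition state? The forecaster reasoned that the carbon-carbon pairing joined two smaller atoms. It thought sulfur soft and diffuse, and it expected S1-C5 to be the longer contact, since a sulfur-carbon bond should be intrinsically longer. The forecaster concluded that both distances should stay beyond their product values. It inferred from this an early transition state.

With that on the board, let us turn to the calculation and take one thing at a time. The level is ωB97M-V/def2-TZVP//B3LYP-D3(BJ)/def2-SVP in the gas phase and the energies are given in electronic energy with zero-point energy, unless something else is named; a barrier is counted from the complex of the two partners.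

We start with the shape of the path. The path has a single stage, and the saddle point carries a single imaginary frequency of 333i cm-1. We can ask how that mode divides its motion between the two new contacts. C8-C9 makes up 71% of the stretching of the two forming bonds in the imaginary mode, and S1-C5 makes up 29% of the stretching of the two forming bonds in the imaginary mode.

How high is the climb from the complex? The computed answer is a barrier in electronic energy with zero-point energy above the complex of the two partners at ωB97M-V/def2-TZVP//B3LYP-D3(BJ)/def2-SVP in the gas phase that comes to 13.5 kcal/mol. The blind forecast of 12.0 kcal/mol for the barrier in electronic energy with zero-point energy above the complex of the two partners at ωB97M-V/def2-TZVP//B3LYP-D3(BJ)/def2-SVP in the gas phase lies 1.5 kcal/mol under the calculated value and counts as a hit. The whole step then comes out as a reaction energy of -80.9 kcal/mol in electronic energy with zero-point energy between the minima at the two ends of the path at ωB97M-V/def2-TZVP//B3LYP-D3(BJ)/def2-SVP in the gas phase.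

Now to the geometry. The finished ring has C8-C9 measuring 1.44 Å at the product end of the path and S1-C5 measuring 1.72 Å. Back at the transition state we read C8-C9 measuring 2.41 Å at the transition state. The forecast of 2.30 Å for C8-C9 is 0.11 Å shorter than the calculated value and counts as a hit. On the sulfur side we find S1-C5 measuring 2.61 Å. The forecast of 2.55 Å for S1-C5 is 0.06 Å shorter than the calculated value and counts as a hit.

We now need one more yardstick. The bond orders are of Wiberg's kind, in the IAO basis and the charges are IAO charges, at B3LYP-D3(BJ)/def2-SVP. Sulfur is the atom to watch in partner A, with -0.10 e on S1 at the reactant end of the path and 0.07 e on S1 at the transition state. Across the two molecules, partner A has given up 0.14 e of charge at the transition state, and partner B has taken up 0.14 e of charge at the transition state. For the frontier levels, the gap from the HOMO of partner A to the LUMO of partner B at B3LYP-D3(BJ)/def2-SVP, 5.5 eV, is smaller than the gap from the HOMO of partner B to the LUMO of partner A at B3LYP-D3(BJ)/def2-SVP, 6.8 eV.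

We turn to the bond orders. The bond order of C8-C9 at the transition state, 0.19, is smaller than that of S1-C5, 0.28. The two old multiple bonds stand at a C8-N6 bond order of 2.20 at the transition state and a C9-C5 bond order of 2.59. We also have a synchronicity of 0.84 at the transition state. C8-C9 has covered 16% of the way to its product bond order at the transition state, and S1-C5 has covered 22% of the way to its product bond order. On average the two forming bonds stand at 19% of their change in bond order.

So what kind of transition state is this? The blind forecast that the transition state would be early holds: the transition state is early.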